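In `COC(=O)[C:2]#[N+:3][S-:7].O=C(C1CC1)[CH:1]=[CH2:9]>>COC(=O)[C:2]1=[N:3][S:7][CH2:9][C@@H:1]1C(=O)C1CC1` a methyl ester group sits on C2 of one molecule and a cyclopropyl ketone group on C1 of the other. As drawn, from left to right, this step is a 1,3-dipolar cycloaddition of a nitrile sulfide to an alkene.

The nitrile sulfide `COC(=O)[C:2]#[N+:3][S-:7]` offers a chain of three reacting atoms: C2, N3 and S7. C2 carries no hydrogen; it is joined to N3 by a triple bond and bears the carbonyl carbon of the ester, whose single-bonded oxygen carries the methyl group. N3 has a formal positive charge and is bonded to S7, a terminal sulfur with a formal negative charge and no substituent of its own. The alkene `O=C(C1CC1)[CH:1]=[CH2:9]` has its double bond between C1 and C9. C1 bears one hydrogen and the ketone carbonyl carbon, which in turn carries a cyclopropane ring of three carbons. C9 is a methylene end with two hydrogens and no other group.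

Two bonds form. C2-C1 joins the ester-bearing carbon of the chain to the ketone-bearing carbon of the alkene, and S7-C9 joins the sulfur to the methylene end. C2-N3 drops to a double bond and C1-C9 drops to a single bond, and no bond breaks. The cyclopropane ring and the methyl ester take no part in these bond changes. New in the product `COC(=O)[C:2]1=[N:3][S:7][CH2:9][C@@H:1]1C(=O)C1CC1` is a five-membered ring of C2, N3, S7, C9 and C1. Its formal charges are gone, and C1 is now a stereocentre bearing the ketone group and one hydrogen.

Both barriers are electronic energies in the gas phase, counted from the complex of the two partners, on geometries from B3LYP-D3(BJ)/def2-SVP. From the separated molecules this step's barrier at B3LYP-D3(BJ)/def2-SVP reads -1.8 kcal/mol: the minus sign means that the saddle point lies below them; they first bind to a complex 8.2 kcal/mol below them, and from that complex the barriers here are counted. The depth of the complex is no sharp number here: in a double-zeta basis close partners borrow each other's basis functions, and that lowers both the complex and the transition state by a few kcal/mol against the separated molecules. 6.4 kcal/mol at B3LYP-D3(BJ)/def2-SVP, 7.6 kcal/mol at ωB97M-V/def2-TZVP: this step's barrier moves by +1.2 kcal/mol between the two. Over 667 steps of the class, computed alike, that change has a median of +2.8 kcal/mol; its middle eight tenths run from +1.7 kcal/mol to +4.0 kcal/mol: this step lies under the lower end of that span. A next step of this class computed alike: its barrier at B3LYP-D3(BJ)/def2-SVP plus the class's median, give or take 1.2 kcal/mol, is what to expect at ωB97M-V/def2-TZVP: it held in eight of ten or more of these steps. This step's own sum, 9.2 kcal/mol, misses its barrier at ωB97M-V/def2-TZVP by 1.6 kcal/mol: more than the allowance; with nothing added the two barriers lie 1.2 kcal/mol apart; this step is one of the 667 steps counted.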